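`O=[C:1]=[C:8](Cl)Cl.CC(C)(C(F)(F)F)[C:4]#[CH:5]`

The bonds to be made are C8-C4 and C1-C5, in the reaction `O=[C:1]=[C:8](Cl)Cl.CC(C)(C(F)(F)F)[C:4]#[CH:5]>>CC(C)(C(F)(F)F)[C:4]1=[CH:5][C:1](=O)[C:8]1(Cl)Cl`. As drawn, from left to right, this step is a [2+2] cycloaddition of a ketene with an alkyne to a cyclobutenone. In `O=[C:1]=[C:8](Cl)Cl`, C1 carries the oxygen and C8 carries both chlorine atoms. In `[CH:5]#[C:4]C(C)(C)C(F)(F)F`, C5 is the terminal carbon with its hydrogen, and C4 carries a quaternary carbon with two methyl groups and the trifluoromethyl group. The new bonds join C8 to C4 and C1 to C5, so a four-membered ring closes from C1, C5, C4 and C8. C8-C1 drops to a single bond, and the triple bond C5-C4 ends as the double bond of the ring, while C1 keeps its oxygen as a ring carbonyl.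

The saddle point and the minima on both sides were optimised at B3LYP-D3(BJ)/def2-SVP, and each other level is a single point on those structures. How high is the barrier, and how far does its number differ from level to level? The setting, unless another is named: electronic energy, B3LYP-D3(BJ)/def2-SVP, the gas phase, with a barrier measured from the separated molecules. The single point that changes the basis set alone comes first: set against B3LYP-D3(BJ)/def2-SVP, B3LYP-D3(BJ)/6-31G(d)//B3LYP-D3(BJ)/def2-SVP lowers the barrier, counted from the separated molecules, by 1.9 kcal/mol; both barriers are in electronic energy in the gas phase. A change of both functional and basis set comes next: set against B3LYP-D3(BJ)/def2-SVP, M06-2X/6-311+G(d,p)//B3LYP-D3(BJ)/def2-SVP raises the barrier, counted from the separated molecules, by 5.5 kcal/mol; both barriers are in electronic energy in the gas phase. With a third functional on that basis set, set against B3LYP-D3(BJ)/def2-SVP, ωB97X-D/6-311+G(d,p)//B3LYP-D3(BJ)/def2-SVP raises the barrier, counted from the separated molecules, by 5.3 kcal/mol; both barriers are in electronic energy in the gas phase.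

What, then, are the barriers themselves? With the saddle point and the minima on both sides kept as optimised at B3LYP-D3(BJ)/def2-SVP, the barrier in electronic energy above the separated molecules in the gas phase comes to 9.7 kcal/mol at B3LYP-D3(BJ)/def2-SVP, 7.8 kcal/mol at B3LYP-D3(BJ)/6-31G(d), 15.2 kcal/mol at M06-2X/6-311+G(d,p) and 15.0 kcal/mol at ωB97X-D/6-311+G(d,p).

How much energy does the step set free at each level? The optimised structures give a reaction energy of -60.7 kcal/mol between the separate, relaxed molecules of the two sides, in electronic energy at B3LYP-D3(BJ)/def2-SVP in the gas phase. The first single point returns a reaction energy of -61.8 kcal/mol between the separate, relaxed molecules of the two sides, in electronic energy at B3LYP-D3(BJ)/6-31G(d)//B3LYP-D3(BJ)/def2-SVP in the gas phase. The second brings a reaction energy of -57.0 kcal/mol between the separate, relaxed molecules of the two sides, in electronic energy at M06-2X/6-311+G(d,p)//B3LYP-D3(BJ)/def2-SVP in the gas phase. The third brings a reaction energy of -59.9 kcal/mol between the separate, relaxed molecules of the two sides, in electronic energy at ωB97X-D/6-311+G(d,p)//B3LYP-D3(BJ)/def2-SVP in the gas phase.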